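How high is the barrier for `[C@@H]12[C@H]3C[C@H]4[C@@H]1[C@@H]1C(=O)[C@H]4[C@H]3[C@H]([N:7](C)Cc3cc(c(OC)cc3)OC)[C@H]21.c1cc([CH2:2][Br:9])ccc1F>>COc1ccc(C[N@+:7](C)([C@H]2[C@H]3[C@@H]4C[C@@H]5[C@H]3C(=O)[C@H]3[C@@H]5[C@@H]4[C@H]32)[CH2:2]c2ccc(F)cc2)cc1OC.[Br-:9]`, and how long are the two changing bonds at the transition state?

The forecaster reasoned that the lone pair of N7 would attack C2 from the back side and expel bromide in one concerted move. As drawn, the step is an SN2 attack on an alkyl halide by a tertiary amine. As drawn, N7 carries a methyl group, a dimethoxybenzyl group and a carbon of the polycyclic ketone cage, and C2 carries the fluorophenyl ring and Br9. N7-C2 forms and C2-Br9 breaks, and the products are an ammonium ion and bromide.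

Now let us go back to the forecaster's reasoning. The forecaster argued that two neutral molecules would become an ion pair. It reasoned that only the attraction between the ions would support the developing charge. The forecaster expected C2-Br9 to be strongly stretched at the transition state and ionization to remain incomplete. It reasoned that the benzylic position and a good leaving group would lower the electronic barrier. Against that, the forecaster thought the three groups on N7 would impede its approach to C2. Such an impeded approach should raise the barrier and keep the forming bond somewhat long. The forecaster expected the benzylic centre to tolerate a loose transition state, which should also keep N7-C2 long. The forecaster assumed that joining two large molecules into one would add a further cost in free energy on top of the electronic barrier.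

Now we can turn to the calculation. The origin of the energies and coordinates is a neural network potential, OrbMol v2. Barriers count from the isolated molecules, as gas-phase free energy (Grimme's treatment of low modes, at 298 K and 1 atm), unless noted.

For this step the computation gives a 34.4 kcal/mol barrier. The blind guess of 29.0 kcal/mol for the barrier lies 5.4 kcal/mol under the calculated value. The path started from a single starting conformer.

Next comes the geometry of the saddle point. GFN2-xTB supplied charges and Wiberg bond orders. The reacting centre shows an angle N7-C2-Br9 of 159° in the transition structure. The two bonds carry an N7-C2 bond order of 0.33 at the saddle point and a C2-Br9 bond order of 0.46.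

Now the lengths, beginning with the bond that breaks. The optimised structures have a C2-Br9 length of 1.96 Å at the path's reactant end and C2-Br9 at 2.58 Å at the saddle point. The forecast of 2.55 Å for C2-Br9 is 0.03 Å shorter than the calculated value.

For the bond that forms, the two pictures show N7-C2 at 1.52 Å at the path's product end and N7-C2 at 2.03 Å at the transition state. The forecast of 2.10 Å for N7-C2 is 0.07 Å longer than the calculated value. The potential stands in for ωB97M-V/def2-TZVPD.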